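I start with the drawing, left side to right side: `C1CC1[C:8]1=[CH:7][CH:3]=[CH:2][C@H:6]1[SiH3:9]>>C1CC1[C:8]1=[CH:6][C@H:2]([SiH3:9])[CH:3]=[CH:7]1`. I read the left side now. It has a ring of five carbons with a small ring hanging off it. Read round the ring, the order is C6, C8, C7, C3, C2, and back to C6. C6 is the saturated ring carbon. C6 carries the silyl group and one hydrogen. C6 has two ring neighbours. One is C8, which carries the cyclopropyl group and no hydrogen. The other is C2, a ring carbon with one hydrogen. C3 and C7 carry one hydrogen each. The double bonds on this side are C7-C8 and C2-C3.

Now the right side. The silyl group sits on C2. C6 holds one hydrogen and a double bond. The cyclopropyl group is still on C8. The double bonds here are C6-C8 and C3-C7. The ring still has five carbons.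

As drawn, from left to right, this step is a [1,5]-sigmatropic shift of a silyl group around a cyclopentadiene ring.

I list the changes. Si9-C2 forms. Si9-C6 breaks. C6-C8 rises to a double bond. C3-C7 rises to a double bond. C2-C3 drops to a single bond. C7-C8 drops to a single bond. The cyclopropyl group has no bond on that list.

Now I turn to what a forecaster expected from these structures alone. The forecaster reasoned that silicon should be a good migrating group here. It thought that the bonds of silicon to carbon were long and soft. It pictured silicon bridging the C6-C2 edge with partial bonds to both carbons. The forecaster assumed that the ring carbons would keep good overlap in that arrangement. The forecaster guessed a number for the barrier from that picture. The forecaster judged that the cyclopropyl group would matter little, since it was attached to neither reacting atom. It reasoned that the bridged arrangement was symmetric, so the transition state should be central. The forecaster argued that breaking the bond to C6 and making the bond to C2 would be one motion. It expected neither bond to change ahead of the other. The path should then run in a single stage with no intermediate.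

I go to the calculation now. For the energies, energies are given in electronic energy at B3LYP-D3(BJ)/def2-SVP in the gas phase, unless something else is named, and a barrier is counted from the minimum at the reactant end of the path. The bond orders are of Wiberg's kind, in the IAO basis.

I walk the path from the reactant end. The stretch that interests me is the one in which the bonds change. Where does the transition state lie? The transition state lies at 43% of the stretch of the path in which the bonds change. How high is it? The calculation gives a barrier of 13.7 kcal/mol in electronic energy above the minimum at the reactant end of the path at B3LYP-D3(BJ)/def2-SVP in the gas phase. Right beside it stands a barrier of 12.3 kcal/mol in electronic energy above the minimum at the reactant end of the path at ωB97M-V/def2-TZVP//B3LYP-D3(BJ)/def2-SVP in the gas phase. The height comes first: the blind forecast of 15.0 kcal/mol for the barrier in electronic energy above the minimum at the reactant end of the path at B3LYP-D3(BJ)/def2-SVP in the gas phase lies 1.3 kcal/mol over the calculated value and counts as a hit. Now I take its place on the path. The blind forecast that the transition state would be central holds: judged by how far the bond changes have come, the transition state is central.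

I look at the silicon itself. It has two carbons to deal with, C2 and C6. What do those two contacts look like in the middle of the stretch? 50% into the stretch of the path in which the bonds change, the electronic energy at B3LYP-D3(BJ)/def2-SVP in the gas phase stands at 13.1 kcal/mol above the minimum at the reactant end of the path; Si9-C2 is 2.08 Å long (bond order 0.54), Si9-C6 is 2.20 Å long (0.33). I want each bond's own timing next. Where does each silicon bond reach the midpoint of its change? Si9-C2 reaches half of its change at 43% of the stretch of the path in which the bonds change, and Si9-C6 reaches half of its change at 44% of that stretch. Do those two bonds move together? The blind forecast that the two bonds would change together along the path is left without a verdict here. The shape of the path comes next: the forecast that the path would run in one stage holds: along the path the bonds change in one stage.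

I go on along the path. The same two contacts are what I look at next. 97% into the stretch of the path in which the bonds change, the electronic energy at B3LYP-D3(BJ)/def2-SVP in the gas phase stands at 2.9 kcal/mol above the minimum at the reactant end of the path; Si9-C2 is 1.94 Å long (bond order 0.78), Si9-C6 is 2.57 Å long (0.07). At 97% of that stretch the path is not yet at its end: the energy there lies 3.1 kcal/mol above the minimum at the product end of the path. The step has a reaction energy in electronic energy between the minima at the two ends of the path at B3LYP-D3(BJ)/def2-SVP in the gas phase that comes to -0.2 kcal/mol.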